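`[Cl:8][C:4][Cl:9].O=C(C[C:3]#[CH:7])C(F)(F)F`

Groups at the reacting atoms, straight off the drawing: the carbon C4 of `[Cl:8][C:4][Cl:9]` carries two chlorines, Cl8 and Cl9, and no hydrogen; in `O=C(C[C:3]#[CH:7])C(F)(F)F` the alkyne end C7 carries a hydrogen, while its neighbour C3 carries a methylene group, and that methylene leads on to a ketone carbonyl with a trifluoromethyl group on its far side. The right side is `O=C(C[C:3]1=[CH:7][C@@:4]1([Cl:8])[Cl:9])C(F)(F)F`. The step drawn here, read from left to right, is an addition of a singlet carbene to an alkyne (a cyclopropene forms). The left side is two separate molecules: a neutral carbon with two bonds drawn, and a terminal alkyne. The right side is one molecule, a cyclopropene, drawn with a three-membered ring that holds one double bond, and the ketone chain hangs off that ring. C4-C7 and C4-C3 are the new bonds on the product side, so C4 has two bonds on the left and four on the right. The drawing has no bond that breaks. What differs at the alkyne is the drawn order of C7-C3, a triple bond on the left and a double bond on the right. Each reaction energy is the difference between the separate, relaxed molecules of the two sides: what the product side has, less what the reactant side has; geometries, harmonic frequencies and energies are all computed at B3LYP-D3(BJ)/def2-SVP in the gas phase; in this class two molecules become one. This step's reaction energy is -73.0 kcal/mol in electronic energy and -69.5 kcal/mol with zero-point energy: a correction of +3.5 kcal/mol. Zero-point energy is what vibrations hold even at absolute zero; one molecule made from two has more vibrations than the two had together. For the 22,029 computed steps of whatever class in which two molecules become one, the largest with 28 non-hydrogen atoms, the corrections have their median at +4.5 kcal/mol; +3.4 kcal/mol to +5.6 kcal/mol holds four in five; so a step of no known class is estimated by its electronic reaction energy plus 4.5 kcal/mol, with 1.1 kcal/mol as the margin. That margin comes from the classes counted, most of them cycloadditions, and holds less often outside them. Set apart as this class, 239 counted steps show a median correction of +3.7 kcal/mol, with +3.4 kcal/mol to +3.9 kcal/mol for four in five; this step lies inside that range. To estimate the reaction energy with zero-point energy of a further step of this class, add 3.7 kcal/mol to its electronic reaction energy and allow 0.3 kcal/mol, as far as that range reaches from the median; a margin here is on the correction alone, not on the reaction energy's own accuracy. For this step the coarser estimate is -68.5 kcal/mol, the computed value -69.5 kcal/mol: 1.0 kcal/mol away, inside the coarser rule's margin of 1.1 kcal/mol. By the class's rule the estimate is -73.0 kcal/mol plus 3.7 kcal/mol, or -69.3 kcal/mol: a gap of 0.2 kcal/mol to the computed -69.5 kcal/mol, inside that rule's margin of 0.3 kcal/mol; on this step the class's rule is the closer of the two.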